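I start with the two molecules. Partner A is `C[N-:3][N+:2]#[C:7]COC`, which bears N2, N3 and C7, and partner B is `CS(=O)(=O)[C:1]#[N:6]`, which bears C1 and N6. Now the frontier orbitals. On one side I note the HOMO of partner A at -6.0 eV at B3LYP-D3(BJ)/def2-SVP and the LUMO of partner A at -0.5 eV at B3LYP-D3(BJ)/def2-SVP. On the other side I note the HOMO of partner B at -9.2 eV at B3LYP-D3(BJ)/def2-SVP and the LUMO of partner B at -1.3 eV at B3LYP-D3(BJ)/def2-SVP. Two pairings of filled and empty orbital are open to me. Which pairing has the narrower gap? The gap from the HOMO of partner A to the LUMO of partner B at B3LYP-D3(BJ)/def2-SVP, 4.7 eV, is smaller than the gap from the HOMO of partner B to the LUMO of partner A at B3LYP-D3(BJ)/def2-SVP, 8.7 eV. I keep that in hand and go to the structures.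

The step as drawn is `COC[C:7]#[N+:2][N-:3]C.CS(=O)(=O)[C:1]#[N:6]>>COC[c:7]1[n:2][n:3](C)[c:1](S(C)(=O)=O)[n:6]1`. As drawn, from left to right, this step is a 1,3-dipolar cycloaddition of a nitrile imine to a cyano group.

I read the drawing atom by atom. Partner A is a chain of C7, N2 and N3. C7 carries a methoxymethyl group. N3 carries a methyl group and the formal negative charge. N2 carries the formal positive charge. Partner B has a triple bond between C1 and N6. C1 carries the methylsulfonyl group, and N6 carries no group at all.

Two bonds form: C7-N6 and N3-C1. The product ring has five atoms. It runs C7, N2, N3, C1, N6. C7-N2 and N6-C1 are drawn triple on the left and stand in that ring on the right.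

That leaves me a list of questions. How long are the two new bonds at the saddle point? How far has each come? Do they form in one stage or in two? Which way does charge pass between the partners? How high is the climb, and where does the step end?

I go to the saddle point. The optimised structure has a single imaginary frequency of 191i cm-1. It places C7-N6 at 2.46 Å and N3-C1 at 2.10 Å at the transition state. I set beside them a C7-N6 distance of 1.37 Å at the product end of the path and an N3-C1 distance of 1.35 Å.

Distances alone leave the bonding open, so I turn to bond orders. The charges are IAO charges and the bond orders are of Wiberg's kind, in the IAO basis, at B3LYP-D3(BJ)/def2-SVP. The bond order of C7-N6 at the transition state, 0.15, is smaller than that of N3-C1, 0.27. At this same point the two old triple bonds carry a bond order of 2.13 for C7-N2 at the transition state and a bond order of 2.63 for N6-C1. How far along the path does that put me? On average the two forming bonds stand at 14% of their change in bond order. The saddle point is early. On the question of stages, along the path the bonds change in one stage.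

Now the charge between the partners. Partner A has given up 0.22 e of charge at the transition state, and partner B has taken up 0.22 e of charge at the transition state. On N3 I compare -0.27 e on N3 at the reactant end of the path with -0.20 e on N3 at the transition state. On N6 I compare -0.21 e on N6 at the reactant end of the path with -0.29 e on N6 at the transition state.

The energy is what remains. Unless something else is named, barriers are counted from the separated molecules and given in free energy (harmonic, 1 M), in the gas phase, at M06-2X/def2-TZVP//B3LYP-D3(BJ)/def2-SVP. For this step the calculation gives a barrier of 10.5 kcal/mol at M06-2X/def2-TZVP//B3LYP-D3(BJ)/def2-SVP in the gas phase, in free energy (harmonic, 1 M), above the separated molecules. Where does the step end? It closes with a -76.8 kcal/mol reaction energy at M06-2X/def2-TZVP//B3LYP-D3(BJ)/def2-SVP in the gas phase, in free energy (harmonic, 1 M), between the separate, relaxed molecules of the two sides.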